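A: The forecaster could see the structures, the bonds that change, the level, the medium and the question asked. No number of the calculation reached it. The drawing is `CCOc1cc[c:6](-[c:7]2[n:9][o:8][c:5](=O)[o:4]2)cn1>>CCOc1cc[c:6]([N:9]=[C:7]=[O:4])cn1.O=[C:5]=[O:8]`.

B: What kind of step is that?

A: As drawn, from left to right, this step is a loss of carbon dioxide from a dioxazolone to an isocyanate (the Lossen type).

B: Read the structures for me.

A: The reactant holds a five-membered ring of C7, N9, O8, C5 and O4, with a further oxygen on C5. C7 carries the ethoxypyridine ring through C6. C6-N9 forms, and C6-C7, N9-O8 and C5-O4 break. C5 leaves with O8 and its other oxygen as carbon dioxide, and N9, C7 and O4 make up the isocyanate on C6.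

B: What did the forecaster make of the lengths?

A: The forecaster reasoned that N9-O8 would be the weakest bond. It thought that cleavage there would leave N9 electron-deficient and pull the aryl group across. It expected N9-O8 to be well past its equilibrium length yet not severed. The forecaster expected C6-C7 to be stretched only moderately because a bridging aryl group should be stabilised by its pi system.

B: And the barrier?

A: The forecaster assumed that this ring would need sustained heating to fragment. It reasoned that four bonds would reorganise in one asynchronous step. The forecaster thought the ethoxy group would assist the migration and would lower the barrier somewhat. The forecaster judged the barrier from those points.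

B: The overall look of the transition state?

A: The forecaster pictured it roughly midway between reactant and products.

B: Now the calculation. What does it locate?

A: It locates a saddle point with a single imaginary frequency of 429i cm-1, and the path has a single stage.

B: What of C6-C7?

A: The optimised structures hold C6-C7 at 1.45 Å at the reactant end of the path and C6-C7 at 1.51 Å at the transition state. The forecast of 1.62 Å for C6-C7 is 0.11 Å longer than the calculated value and counts as a hit.

B: The nitrogen-oxygen bond?

A: That bond has N9-O8 at 1.41 Å at the reactant end of the path and N9-O8 at 1.95 Å at the transition state. The forecast of 1.95 Å for N9-O8 is exactly the calculated value and counts as a hit.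

B: The remaining two?

A: The ring bond C5-O4 has C5-O4 at 1.38 Å at the reactant end of the path and C5-O4 at 2.06 Å at the transition state. The new bond has C6-N9 at 2.13 Å and C6-N9 at 1.39 Å at the product end of the path.

B: How high is the climb?

A: What follows is electronic energy at B3LYP-D3(BJ)/def2-TZVP on geometries from B3LYP-D3(BJ)/def2-SVP in the gas phase wherever nothing else is named, with each barrier counted from the minimum at the reactant end of the path. The computed path has a barrier in electronic energy above the minimum at the reactant end of the path at B3LYP-D3(BJ)/def2-TZVP//B3LYP-D3(BJ)/def2-SVP in the gas phase that comes to 36.4 kcal/mol. The blind forecast of 33.0 kcal/mol for the barrier in electronic energy above the minimum at the reactant end of the path at B3LYP-D3(BJ)/def2-TZVP//B3LYP-D3(BJ)/def2-SVP in the gas phase lies 3.4 kcal/mol under the calculated value. Between its two ends the path has a -46.3 kcal/mol reaction energy in electronic energy between the minima at the two ends of the path at B3LYP-D3(BJ)/def2-TZVP//B3LYP-D3(BJ)/def2-SVP in the gas phase.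

B: How far have the bonds come at the saddle point?

A: The bond orders are of Wiberg's kind, in the IAO basis and the charges are IAO charges, at B3LYP-D3(BJ)/def2-SVP. N9-O8 has made 66% of its change in bond order at the transition state, and C5-O4 has made 76% of its change in bond order. C6-N9 has made 16% of its change in bond order, and C6-C7 has made 20% of its change in bond order. The four forming and breaking bonds have made 44% of their change in bond order on average, with a synchronicity of 0.60 at the transition state. The blind forecast that the transition state would be central holds: the transition state is central. On the same geometries the more reliable ωB97M-V/def2-TZVP gives this step a barrier of 43.8 kcal/mol and a reaction energy of -39.4 kcal/mol.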